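`C[C:5]([CH2:9][O:1][CH:6]=[CH2:2])=[CH2:8]`

Six atoms carry everything that changes here, and at the saddle point they close into a ring: O1, C6, C2, C8, C5, C9, in chair shape. Starting structure is `C[C:5]([CH2:9][O:1][CH:6]=[CH2:2])=[CH2:8]`. Reading along the chain: C2 is a methylene end joined to C6 by a double bond, C6 is bonded to O1, O1 to the methylene C9, C9 to C5, and C5 holds a methyl group and a double bond to the other methylene end, C8. The product is `C[C:5](=[CH2:9])[CH2:8][CH2:2][CH:6]=[O:1]`.

Going through the bonds as drawn. C2-C8 forms, joining the two methylene ends of the chain. O1-C9 breaks. C6-O1 rises to a double bond, which gives the aldehyde end of the product. C9-C5 rises to a double bond. C2-C6 drops to a single bond. C5-C8 drops to a single bond. So one new bond, one broken bond and four bonds that trade order, and the methyl group stays on C5 throughout. The whole step written out: `C[C:5]([CH2:9][O:1][CH:6]=[CH2:2])=[CH2:8]>>C[C:5](=[CH2:9])[CH2:8][CH2:2][CH:6]=[O:1]`.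

Note to self on the set-up: the saddle point and the minima on both sides were optimised at B3LYP-D3(BJ)/def2-SVP, and every other level is a single point on those structures. Convention for what comes next: energies are given in electronic energy at B3LYP-D3(BJ)/def2-SVP in the gas phase, unless something else is named, and a barrier is counted from the reactant at its lowest located minimum.

Questions to keep open while reading the numbers. How high is the barrier at the level of the geometries? What do the other levels make of it? How does the reaction energy come out at each? By how much does each level move the barrier?

For the barriers, with the saddle point and the minima on both sides kept as optimised at B3LYP-D3(BJ)/def2-SVP, the barrier in electronic energy above the reactant at its lowest located minimum in the gas phase comes to 27.7 kcal/mol at B3LYP-D3(BJ)/def2-TZVP, 35.9 kcal/mol at ωB97M-V/def2-SVP, 34.1 kcal/mol at ωB97M-V/def2-TZVP, 34.3 kcal/mol at ωB97X-D/def2-TZVP and 29.2 kcal/mol at B3LYP-D3(BJ)/def2-SVP.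

Now the reaction energies, one functional after another. The level of the geometries gives a reaction energy of -16.6 kcal/mol in electronic energy between the separate, relaxed molecules of the two sides at B3LYP-D3(BJ)/def2-SVP in the gas phase. Same functional, next basis set: the calculation gives a reaction energy of -16.4 kcal/mol in electronic energy between the separate, relaxed molecules of the two sides at B3LYP-D3(BJ)/def2-TZVP//B3LYP-D3(BJ)/def2-SVP in the gas phase. The second functional gives a reaction energy of -17.4 kcal/mol in electronic energy between the separate, relaxed molecules of the two sides at ωB97M-V/def2-SVP//B3LYP-D3(BJ)/def2-SVP in the gas phase. With its other basis set the calculation gives a reaction energy of -17.0 kcal/mol in electronic energy between the separate, relaxed molecules of the two sides at ωB97M-V/def2-TZVP//B3LYP-D3(BJ)/def2-SVP in the gas phase. The third functional gives a reaction energy of -18.0 kcal/mol in electronic energy between the separate, relaxed molecules of the two sides at ωB97X-D/def2-TZVP//B3LYP-D3(BJ)/def2-SVP in the gas phase.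

Then the shifts of the barrier, same order of levels. According to the calculation, going from B3LYP-D3(BJ)/def2-SVP to B3LYP-D3(BJ)/def2-TZVP//B3LYP-D3(BJ)/def2-SVP, in electronic energy in the gas phase, lowers the barrier, counted from the reactant at its lowest located minimum, by 1.5 kcal/mol. For the second functional, going from B3LYP-D3(BJ)/def2-SVP to ωB97M-V/def2-SVP//B3LYP-D3(BJ)/def2-SVP, in electronic energy in the gas phase, raises the barrier, counted from the reactant at its lowest located minimum, by 6.7 kcal/mol. With its other basis set, going from B3LYP-D3(BJ)/def2-SVP to ωB97M-V/def2-TZVP//B3LYP-D3(BJ)/def2-SVP, in electronic energy in the gas phase, raises the barrier, counted from the reactant at its lowest located minimum, by 4.9 kcal/mol. For the third functional, going from B3LYP-D3(BJ)/def2-SVP to ωB97X-D/def2-TZVP//B3LYP-D3(BJ)/def2-SVP, in electronic energy in the gas phase, raises the barrier, counted from the reactant at its lowest located minimum, by 5.1 kcal/mol.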